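The ketone `C[C:9](C(N)(N)C[CH3:4])=[O:2]` has its carbonyl carbon C9 bonded to the oxygen O2, to a methyl group and to a carbon that carries two amino groups and no hydrogen. This diamino carbon also bears an ethyl group, whose terminal methyl carbon is C4, and H4 is one of the three hydrogens on C4. The step as drawn is `C[C:9](C(N)(N)C[CH3:4])=[O:2]>>C[C:9]1([OH:2])C(N)(N)C[CH2:4]1`. What is called its class here: steps of two public data sets, computed anew, whose bonds form, break and change in order between the same elements and in the same pattern as this one's.

The reactant is an open chain with a single carbonyl group, and C9 and C4 are separated along it by the diamino carbon and one methylene carbon. Neither structure carries a formal charge. The reacting atoms are C4, H4, O2 and C9; the nitrogen atoms are not among them, and both amino groups stay on the diamino carbon. Two bonds form, C4-C9 and O2-H4. One bond breaks, C4-H4. C9-O2 drops to a single bond. H4 therefore leaves carbon for oxygen, and the methyl carbon C4 bonds to the carbonyl carbon C9 in the same step. At the saddle point, C4, H4, O2 and C9 make up a ring of four atoms.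

The product `C[C:9]1([OH:2])[CH2:4]CC1(N)N` contains a new cyclobutane ring, closed by the new carbon-carbon bond. C9 now bears a hydroxyl group beside its methyl group, and C4 is a ring methylene carbon with two hydrogens.

Electronic energies in the gas phase, barriers from the minimum at the reactant end of the path; both levels on geometries from B3LYP-D3(BJ)/def2-SVP. At M06-2X/def2-TZVP this step's barrier is 86.5 kcal/mol, at ωB97M-V/def2-TZVP 86.2 kcal/mol: a move by -0.3 kcal/mol. Of its class 95 steps are computed alike: for them that move has a median of -0.4 kcal/mol, and eight of ten lie between -1.8 kcal/mol and +0.6 kcal/mol: this step lies inside that span. A small median move, -0.4 kcal/mol: what counts on a next step of this class computed alike is the allowance, 1.4 kcal/mol around the barrier at M06-2X/def2-TZVP with the median added: it held in eight of ten or more of these steps. On this step itself 86.5 kcal/mol with the median added gives 86.1 kcal/mol, 0.1 kcal/mol from the 86.2 kcal/mol at ωB97M-V/def2-TZVP: within that allowance; without the median added the miss is 0.3 kcal/mol; this step is one of the 95 steps counted.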